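In `COC(=O)[C@:9]12[C@H]3C[C@H]3[C@H:5]([CH:2]=[N:8]1)[N:7]=[N:6]2>>COC(=O)[C:9]1=[N:8][CH:2]=[CH:5][C@@H]2C[C@@H]21.[N:7]#[N:6]`, what becomes of the bonds C9-N6 and N7-C5, and what else has to change when they go?

As drawn, from left to right, this step is a retro-Diels-Alder loss of dinitrogen from the bicyclic adduct of an azine and an alkene.

C9-N6 and N7-C5 both break, and no bond forms between atoms that stood apart. The reactant is a bicycle with C9 and C5 as its bridgeheads. Three bridges of two atoms each link them: N6 and N7, joined by a double bond; N8 and C2, also joined by a double bond; and two carbons that belong to a cyclopropane ring as well. C9 bears the ester group, N6, N8 and one cyclopropane carbon. C5 bears a hydrogen, N7, C2 and the other cyclopropane carbon.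

N6 and N7 leave as `[N:7]#[N:6]`, and N6-N7 rises to a triple bond. In `COC(=O)[C:9]1=[N:8][CH:2]=[CH:5][C@@H]2C[C@H]12`, the bicycle has become a six-membered ring fused to the cyclopropane. C9-N8 rises to a double bond, C5-C2 rises to a double bond, and C2-N8 drops to a single bond.

Barriers from the reactant at its lowest located minimum, in electronic energy, in the gas phase, on geometries optimised at B3LYP-D3(BJ)/def2-SVP. The barrier of this step: 6.9 kcal/mol at B3LYP-D3(BJ)/def2-SVP; 11.4 kcal/mol at ωB97M-V/def2-TZVP; the move, +4.5 kcal/mol. Eight of ten of the 376 steps of its class computed alike show a move between +2.8 kcal/mol and +3.8 kcal/mol, with a median of +3.3 kcal/mol: this step lies over the upper end of that span. For a next step of this class computed alike, add the class's median to its barrier at B3LYP-D3(BJ)/def2-SVP and allow 0.5 kcal/mol either way for the barrier at ωB97M-V/def2-TZVP: in the class itself that held for eight of ten or more of the steps. This step itself: 6.9 kcal/mol at B3LYP-D3(BJ)/def2-SVP against 11.4 kcal/mol at ωB97M-V/def2-TZVP, 4.5 kcal/mol apart; with the median added 10.2 kcal/mol, 1.2 kcal/mol apart: outside the allowance. This step does not belong to the 376 steps counted.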